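`C[C:9]1=[C:2](C)[C@H:4](c2ccoc2)[C:6]1=O`

Which groups sit on or next to the reacting atoms? C9 and C2 each carry a methyl group and are joined by a double bond. C4 carries one hydrogen and a furan ring, bonded through a furan carbon that has no oxygen neighbour, and C4 is a stereocentre. C6 is a carbonyl carbon, bonded to its oxygen, to C9 and to C4.

What is the change as drawn? The reaction is `C[C:9]1=[C:2](C)[C@H:4](c2ccoc2)[C:6]1=O>>C[C:9](/[C:2](C)=[CH:4]\c1ccoc1)=[C:6]=O`. As drawn, from left to right, this step is an electrocyclic ring opening of a cyclobutenone to a vinylketene.

What does the reactant look like as a whole? In `C[C:9]1=[C:2](C)[C@H:4](c2ccoc2)[C:6]1=O`, C9, C2, C4 and C6 make up a four-membered carbon ring. The furan ring stands on the ring carbon next to the carbonyl carbon, and the two methyl groups stand on the other two ring carbons.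

Which bonds change, and between which atoms? C6-C4 breaks, and the four-membered ring is open. C6-C9 rises to a double bond. C2-C4 rises to a double bond. C9-C2 drops to a single bond. No atom leaves and none joins, so reactant and product are isomers.

What is new in the product? The product `C[C:9](=[C:6]=O)/[C:2](C)=[CH:4]\c1ccoc1` is an open chain. C6 now bears its oxygen and a double bond to C9, a ketene end, and C9 keeps its methyl group. C4 is now an alkene carbon, bearing its hydrogen and the furan ring, with a new double bond to C2, which keeps its methyl group. As drawn, C9 and the furan ring stand cis across C2-C4.

Barriers from the minimum at the reactant end of the path, in electronic energy, in the gas phase, on geometries optimised at B3LYP-D3(BJ)/def2-SVP. The barrier of this step: 29.0 kcal/mol at B3LYP/def2-SVP; 28.0 kcal/mol at B3LYP-D3(BJ)/def2-SVP; the move, -1.0 kcal/mol. For that change the class's median is -0.6 kcal/mol over 95 steps computed alike; eight of ten lie between -1.0 kcal/mol and -0.3 kcal/mol; this step lies at the lower edge of that span. In eight of ten or more of these steps the class's median, added to the barrier at B3LYP/def2-SVP, gave the barrier at B3LYP-D3(BJ)/def2-SVP to within 0.4 kcal/mol: on a next step of the class computed alike allow for that much. For this step too the sum came within the allowance: 28.4 kcal/mol, 0.4 kcal/mol from its barrier at B3LYP-D3(BJ)/def2-SVP; without the median added the miss is 1.0 kcal/mol; this step is one of the 95 steps counted.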